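`C[C:3](C)([O:9]N)[C:7](C)(N)[CH3:8]`

The bonds to be made and broken, C3-C8, C7-O9, C7-C8 and C3-O9, are read off the reaction `C[C:3](C)([O:9]N)[C:7](C)(N)[CH3:8]>>C[C:3](C)([CH3:8])[C@:7](C)(N)[O:9]N`. In this step, as in every member of its class, a carbon-carbon bond forms, a carbon-oxygen bond forms, a carbon-carbon bond breaks and a carbon-oxygen bond breaks; the members are steps that start from one molecule, all from two public data sets and recomputed here. The class takes in which changing bonds share an atom and leaves out all else in a structure; in size the members go up to 10 non-hydrogen atoms. The reactant is an uncharged, open-chain molecule in which two bonded carbons, C3 and C7, each bear four non-hydrogen substituents, and neither bears a hydrogen. C3 carries two methyl groups and an aminooxy group, attached through O9. C7 carries an amino group and two methyl groups, and the carbon of one of these methyl groups is C8. The methyl carbon C8 is bonded to C7 in the reactant and to C3 in the product: C7-C8 breaks and C3-C8 forms. O9 is bonded to C3 in the reactant and to C7 in the product: C3-O9 breaks and C7-O9 forms. At the saddle point, C3, C7, C8 and O9 form a ring of four atoms. In the product, C3 bears three methyl groups and is the centre of a tert-butyl group on C7. C7 now bears four different substituents, namely methyl, amino, aminooxy and tert-butyl, and is drawn as a stereocentre of one configuration. B3LYP-D3(BJ)/def2-SVP, gas phase, for energies, geometries and harmonic frequencies alike; in this class one molecule passes through the saddle point, and both barriers count from the minimum at the reactant end of the path. To the electronic barrier is added the change in zero-point energy, the energy that a molecule's vibrations keep even at absolute zero. In electronic energy the barrier is 77.4 kcal/mol, with zero-point energy 73.2 kcal/mol: this step's correction comes to -4.2 kcal/mol. 92 of this class's steps give a median correction of -4.3 kcal/mol; their middle four fifths span -5.2 kcal/mol to -3.1 kcal/mol; the step told here lies inside that range. With 4.3 kcal/mol taken off, the electronic barrier met the barrier with zero-point energy within 1.2 kcal/mol in at least four of five counted steps; the same serves for a further step of the class. Here: 73.1 kcal/mol with the median correction, 73.2 kcal/mol by the calculation: 0.1 kcal/mol apart, inside the margin.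

How often such an estimate holds was counted on some computed cases of the class; for further cases it may hold less often.

On the same geometries the more reliable ωB97M-V/def2-TZVP gives this step an electronic barrier of 84.8 kcal/mol.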